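`COC(=O)[C:5]1=[C:3](c2ccc(F)cc2)[N:8](C)[C:4](=[O:6])[C:9]1=[O:10]>>COC(=O)[C:5](/[C:3](c1ccc(F)cc1)=[N:8]/C)=[C:9]=[O:10].[C-:4]#[O+:6]`

`COC(=O)[C:5]1=[C:3](c2ccccc2F)[N:8](C)[C:4](=[O:6])[C:9]1=[O:10]>>COC(=O)[C:5](/[C:3](c1ccccc1F)=[N:8]/C)=[C:9]=[O:10].[C-:4]#[O+:6]`

The pair shown is made of two reactions of a single class: from left to right as drawn, a loss of carbon monoxide from a pyrrole-2,3-dione to an imidoylketene each time.

The single change between the two structures is the position of one fluorine atom on the phenyl ring bonded to C3: in the 4-fluorophenyl member it stands on the ring carbon opposite the one bonded to C3, in the 2-fluorophenyl member on the ring carbon adjacent to that one. The left-hand side of each reaction is one molecule, a five-membered ring of C5, C3, N8, C4 and C9, with a methyl ester group on C5, the fluorophenyl group on C3, a methyl group on N8, and carbonyl oxygens O6 on C4 and O10 on C9. The right-hand side is two molecules: an open-chain imidoylketene, and carbon monoxide, made up of C4 and O6. Two ring bonds break, N8-C4 and C4-C9, and the five-membered ring is gone. N8-C3 rises to a double bond, C9-C5 rises to a double bond, and C5-C3 drops to a single bond. C4-O6, a double bond on the left, is a triple bond on the right. On each side the fluorophenyl group stands on C3, an atom whose bonds change: a ring atom on the left, the imine carbon on the right. The fluorine itself is further off, on the phenyl ring.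

Reactants and products keep the structures optimised at B3LYP-D3(BJ)/def2-SVP, where their harmonic frequencies are computed as well; for both members the reaction energy is taken between the separate, relaxed molecules of the two sides, right-hand side less left-hand side; lower means more negative or less positive, and a lower member is named only where the two differ by more than 1.0 kcal/mol; what is compared throughout is the reaction energy at B3LYP-D3(BJ)/def2-SVP in the gas phase; the conditions behind a free energy are an ideal gas at 1 atm for each molecule, and 298.15 K; where one molecule becomes two, vibration is traded for the free motion of a further molecule, and the entropy so gained puts the reaction energy in free energy below the electronic one.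

In electronic energy, 40.3 kcal/mol is computed as the reaction energy of the 4-fluorophenyl member, 39.1 kcal/mol as that of the 2-fluorophenyl member: the 2-fluorophenyl member is lower in reaction energy by 1.2 kcal/mol.

The reaction energies in free energy are 23.5 kcal/mol (the 4-fluorophenyl member) and 22.8 kcal/mol (the 2-fluorophenyl member): too close to call, the difference being 0.7 kcal/mol.

The difference, the 2-fluorophenyl member's reaction energy less the 4-fluorophenyl member's, is itself a reaction energy: that of a formal exchange, the 2-fluorophenyl member's reaction run forwards and the 4-fluorophenyl member's run backwards.

The step from electronic energy to free energy changes the reaction energy of the 4-fluorophenyl member by -16.8 kcal/mol and that of the 2-fluorophenyl member by -16.3 kcal/mol; the difference reads -1.2 kcal/mol in electronic energy and -0.7 kcal/mol in free energy and so changes by 0.5 kcal/mol.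

From 139 reactions of this class 202 pairs were formed and counted: the median shift of a reaction energy is 16.5 kcal/mol in size, the median change of a difference 0.4 kcal/mol; eight in ten differences change by 0.8 kcal/mol or less; a lower member can be named in electronic energy in 150 pairs: in free energy the same member is lower in 144, the other in none, and the call is too close in 6; this pair is part of that count.

For one more pair from the class, the difference in electronic energy is kept as the estimate in free energy, with 0.8 kcal/mol either way covering eight cases out of ten; the ranking is kept in 144 of 150 ranked pairs; for a single reaction energy the median shift is 16.5 kcal/mol, two times the difference's 0.4 kcal/mol or more; agreement between the two settings is counted; the accuracy of the harmonic treatment is a separate matter.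

Carried over unchanged, this pair's difference would be off by 0.5 kcal/mol, within the 0.8 kcal/mol allowed; the 2-fluorophenyl member lies lower in electronic energy, while in free energy no lower member can be named.

How often such an estimate holds was counted on some computed cases of the class; for further cases it may hold less often.

With the geometries unchanged, a better level, ωB97M-V/def2-TZVP, gives electronic reaction energies of +29.1 kcal/mol for the 4-fluorophenyl member and +28.4 kcal/mol for the 2-fluorophenyl member.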